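How high is the barrier of the step `CC(=O)OC[C:1](=O)[O:7]/[CH:6]=[N:8]/C>>CC(=O)OC[C:1](=O)[N:8](C)[CH:6]=[O:7]`, and what does its transition state look like?

The forecaster pictured C1 migrating from O7 to N8 through a single cyclic arrangement of C1, O7, C6 and N8. The lone pair on N8 would attack C1 as O7 left. The double bond from C6 to N8 would shift toward O7 to give the formyl group.

The step drawn here, read from left to right, is a Mumm rearrangement.

The drawn structures fix the atoms involved. In the reactant, C1 is a carbonyl carbon bound to O7 and to a methylene group that carries the ester group. O7 links C1 to C6, and C6 bears one hydrogen and a double bond to N8, which carries a methyl group. In the product, N8 is bound to C1, to the methyl group and to C6, and C6 is a formyl carbon with a double bond to O7. N8-C1 forms and O7-C1 breaks; C6-N8 drops to a single bond and C6-O7 rises to a double bond.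

The forecaster argued that the angles at C1 and C6 would have to be pinched well below their preferred values. It reasoned that this pinching would raise the barrier above that of a simple intramolecular addition to a carbonyl. The forecaster judged that the ester-bearing group on C1 would make C1 somewhat more electrophilic and have only a modest effect. The forecaster assumed that the methyl group on N8 would help the nucleophilicity of N8 a little. It concluded that the barrier would be typical of an uncatalysed acyl migration of this cyclic kind.

For the shape of the saddle point, the forecaster thought the product considerably more stable than the reactant. It reasoned that this asymmetry should pull the transition state toward the reactant side. The tight cyclic geometry should still force both partial bonds to intermediate lengths, so the forecaster concluded that the transition state would be central.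

Now the energies: barriers are counted from the minimum at the reactant end of the path; unless something else is named they are given in electronic energy, in the gas phase, at ωB97X-D/def2-TZVP//B3LYP-D3(BJ)/def2-SVP. Across the whole step the calculation has a reaction energy in electronic energy between the minima at the two ends of the path at ωB97X-D/def2-TZVP//B3LYP-D3(BJ)/def2-SVP in the gas phase that comes to -21.0 kcal/mol. For the saddle point the computed profile has a 20.8 kcal/mol barrier in electronic energy above the minimum at the reactant end of the path at ωB97X-D/def2-TZVP//B3LYP-D3(BJ)/def2-SVP in the gas phase. The blind forecast of 28.0 kcal/mol for the barrier in electronic energy above the minimum at the reactant end of the path at ωB97X-D/def2-TZVP//B3LYP-D3(BJ)/def2-SVP in the gas phase came out 7.2 kcal/mol too high.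

Next comes the geometry of the new bond. The product holds an N8-C1 distance of 1.41 Å at the product end of the path. The optimised saddle point shows an N8-C1 distance of 1.89 Å at the transition state. The forecast of 1.95 Å for N8-C1 came out 0.06 Å too long, which counts as a hit.

The bond that breaks is treated the same way. The reactant holds an O7-C1 distance of 1.38 Å at the reactant end of the path. The saddle point shows an O7-C1 distance of 1.74 Å at the transition state. The forecast of 1.85 Å for O7-C1 came out 0.11 Å too long, which counts as a hit.

To say how far each bond has come, note that the charges are IAO charges and the bond orders are of Wiberg's kind, in the IAO basis, at B3LYP-D3(BJ)/def2-SVP. The two bonds to C1 carry a bond order of 0.43 for N8-C1 at the transition state and a bond order of 0.50 for O7-C1. The two bonds of C6 in the same structure carry a bond order of 1.28 for C6-O7 and a bond order of 1.63 for C6-N8.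

Charges are worth reading on the two atoms between which C1 moves. The calculation goes from O7 with a charge of -0.30 e at the reactant end of the path to O7 with a charge of -0.43 e at the transition state. On the other atom it goes from N8 with a charge of -0.32 e at the reactant end of the path to N8 with a charge of -0.25 e at the transition state.

What remains is the course of the path. The path runs in one stage. Along the path O7-C1 and N8-C1 change together. N8-C1 has made 40% of its change in bond order at the transition state, and O7-C1 has made 50% of its change in bond order. The two forming and breaking bonds have made 45% of their change in bond order on average, and the calculation adds a synchronicity of 0.88 at the transition state. The blind forecast that the transition state would be central holds: the transition state is central.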